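Look at the two drawings, `[N-:2]=[N+:3]=[N:8][c:5]1cccc(-c2ccoc2)[n:7]1` and `COC(=O)Oc1ccc[c:5]([N:8]=[N+:3]=[N-:2])[n:7]1`. You see a pyridine ring in both, with an azide on C5, right beside the ring nitrogen N7. The azide is attached through N8, with N3 in the middle and N2 at its end. What must happen? N2 has to join N7, and N7-N2 is the new bond. Written out with labels, the step is `c1cc(-c2ccoc2)[n:7][c:5]([N:8]=[N+:3]=[N-:2])c1>>c1cc(-c2ccoc2)[n:7]2[n:2][n:3][n:8][c:5]2c1`. The product carries a five-membered ring of four nitrogens and one carbon, fused onto the pyridine.

Now, what did we change? One group, on the other carbon beside N7. That places it next to an atom that gains a bond. The 3-furyl member has a furan ring there, attached through carbon; the methoxycarbonyloxy member has a group attached through oxygen.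

What would you make of that from the structures alone? The forecaster reasoned that the oxygen-bound group would pull on the ring and leave N7 less nucleophilic. It also expected lone pairs on that oxygen to repel the incoming N2. The 3-furyl group should stay roughly neutral at N7 and turn only hydrogens toward the new ring. The forecaster expected the 3-furyl member to have the lower barrier, and it guessed a size for the gap from those two effects combined.

On to the energies: unless something else is named, an energy here is an electronic energy at ωB97M-V/def2-TZVP on geometries from B3LYP-D3(BJ)/def2-SVP in the gas phase, and a barrier is counted from the reactant at its lowest located minimum. In the calculation, the barrier in electronic energy above the reactant at its lowest located minimum at ωB97M-V/def2-TZVP//B3LYP-D3(BJ)/def2-SVP in the gas phase of the methoxycarbonyloxy member lies 4.2 kcal/mol above that of the 3-furyl member. The blind forecast that the 3-furyl member would have the lower barrier holds: the barrier in electronic energy above the reactant at its lowest located minimum at ωB97M-V/def2-TZVP//B3LYP-D3(BJ)/def2-SVP in the gas phase for the 3-furyl member, 19.5 kcal/mol, is lower than that for the methoxycarbonyloxy member, 23.7 kcal/mol. As for the size of the gap, the blind forecast of 2.0 kcal/mol for the gap by which the 3-furyl member would lie below the other, both barriers taken in electronic energy above the reactant at its lowest located minimum at ωB97M-V/def2-TZVP//B3LYP-D3(BJ)/def2-SVP in the gas phase, came out 2.2 kcal/mol too small. Now set a second pair of barriers beside those: the barrier in electronic energy above the reactant at its lowest located minimum at B3LYP-D3(BJ)/def2-SVP in the gas phase for the methoxycarbonyloxy member, 23.6 kcal/mol, is higher than that for the 3-furyl member, 19.6 kcal/mol.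

Let us go to the transition states. By bond order is meant the Wiberg bond order in the IAO basis, by charge the IAO charge, at B3LYP-D3(BJ)/def2-SVP. Which bond do you ask about? The one that forms at the atom next to the group we changed. N7-N2 at the transition state of the 3-furyl member, 2.00 Å, is longer than that bond at the transition state of the methoxycarbonyloxy member, 1.92 Å. And the two atoms of that bond? The two members are about the same in the charge on N7 and the charge on N2, all at the transition state. Where does each transition state stand on the way from reactant to product? The transition state of the 3-furyl member is early, while the transition state of the methoxycarbonyloxy member is central. And where does the step end? The reaction energy in electronic energy between the separate, relaxed molecules of the two sides at ωB97M-V/def2-TZVP//B3LYP-D3(BJ)/def2-SVP in the gas phase for the 3-furyl member, -4.7 kcal/mol, is lower than that for the methoxycarbonyloxy member, 1.4 kcal/mol.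

And the N7-N2 distance at the transition state, how does it go with the barrier?

In this pair the lower barrier in electronic energy above the reactant at its lowest located minimum at ωB97M-V/def2-TZVP//B3LYP-D3(BJ)/def2-SVP in the gas phase goes with the longer N7-N2 distance at the transition state.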